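`COC(OC)[N+:4]([B-:2](F)(F)[CH2:5][CH:8]=[CH2:6])=[CH2:9]`

Here are the two bonds you have to deal with, C6-C9 to be made and C5-B2 to be broken, and here is the reaction that holds them: `COC(OC)[N+:4]([B-:2](F)(F)[CH2:5][CH:8]=[CH2:6])=[CH2:9]>>COC(OC)[N:4]([B:2](F)F)[CH2:9][CH2:6][CH:8]=[CH2:5]`. As drawn, from left to right, this step is a transfer of the allyl group from boron to the imine carbon within the adduct of an allylborane with an imine, over a ring of six, giving an aminoborane.

Read the drawing with me. In the reactant, C5 is bonded to boron, C9 is doubly bonded to N4, and C6 is the terminal carbon of the allyl group. B2 carries the negative formal charge and N4 the positive one; the product drawn has neither. In the same step, C8-C5 rises to a double bond, C6-C8 drops to a single bond, and N4-C9 drops to a single bond. C9, N4, B2, C5, C8 and C6 make up the ring of six reacting atoms, and the saddle point has the shape of a chair.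

So what do you want to know? How high is that saddle point? And what does "the barrier" refer to, once you can count it in several kinds of energy and from more than one zero?

Let us fix the convention: unless something else is named, barriers are counted from the reactant at its lowest located minimum and given in electronic energy, in the gas phase, at ωB97M-V/def2-TZVP//B3LYP-D3(BJ)/def2-SVP. The bare electronic energy comes first, and the calculation has a barrier of 5.5 kcal/mol at ωB97M-V/def2-TZVP//B3LYP-D3(BJ)/def2-SVP in the gas phase, in electronic energy, above the reactant at its lowest located minimum.

Now bring in the vibrations. With zero-point energy you arrive at a barrier of 6.0 kcal/mol at ωB97M-V/def2-TZVP//B3LYP-D3(BJ)/def2-SVP in the gas phase, in electronic energy with zero-point energy, above the reactant at its lowest located minimum. Enthalpy is the next kind, and here you read a barrier of 5.1 kcal/mol at ωB97M-V/def2-TZVP//B3LYP-D3(BJ)/def2-SVP in the gas phase, in enthalpy, above the reactant at its lowest located minimum. And free energy? The harmonic treatment gives a barrier of 7.3 kcal/mol at ωB97M-V/def2-TZVP//B3LYP-D3(BJ)/def2-SVP in the gas phase, in free energy (harmonic, 1 atm), above the reactant at its lowest located minimum. Change the treatment of the low modes and the figure is a barrier of 6.9 kcal/mol at ωB97M-V/def2-TZVP//B3LYP-D3(BJ)/def2-SVP in the gas phase, in free energy (low modes after Grimme, 1 atm), above the reactant at its lowest located minimum.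

What is left? A standard state is the reference concentration or pressure at which each species is taken to stand when its free energy is quoted. Move to the other standard state and you get a barrier of 7.3 kcal/mol at ωB97M-V/def2-TZVP//B3LYP-D3(BJ)/def2-SVP in the gas phase, in free energy (harmonic, 1 M), above the reactant at its lowest located minimum. Do the same with the low modes treated as before, and you get a barrier of 6.9 kcal/mol at ωB97M-V/def2-TZVP//B3LYP-D3(BJ)/def2-SVP in the gas phase, in free energy (low modes after Grimme, 1 M), above the reactant at its lowest located minimum.

From where do you count? This is one molecule, so no separated partners enter. The path itself offers a second zero, and from that one the calculation counts a barrier of 5.5 kcal/mol at ωB97M-V/def2-TZVP//B3LYP-D3(BJ)/def2-SVP in the gas phase, in electronic energy, above the minimum at the reactant end of the path.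

Where does the step lead? This step has a -28.2 kcal/mol reaction energy at ωB97M-V/def2-TZVP//B3LYP-D3(BJ)/def2-SVP in the gas phase, in electronic energy, between the minima at the two ends of the path. You also find a -27.6 kcal/mol reaction energy at B3LYP-D3(BJ)/def2-SVP in the gas phase, in electronic energy, between the minima at the two ends of the path.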